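`CN(C)C(=O)[C@@]1(C)C[C@:9]2(C)[N:6]=[N:4][C@H:2]1[N:5]=[N:7]2>>CN(C)C(=O)[C@@]1(C)C[C:9](C)=[N:6][N:4]=[CH:2]1.[N:5]#[N:7]`

`CC1(C)C[C@@:9]2(C)[N:6]=[N:4][C@@H:2]1[N:5]=[N:7]2>>CC1(C)C[C:9](C)=[N:6][N:4]=[CH:2]1.[N:5]#[N:7]`

One class holds both reactions shown: taken from left to right as drawn, either one is a retro-Diels-Alder loss of dinitrogen from the bridged adduct of an azine and an alkene or allene.

One group separates the two reactions: the dimethylcarbamoyl member carries a dimethylcarbamoyl group on a ring carbon where the methyl member carries a methyl group. On the left-hand side of each reaction stands one bridged bicycle. Its bridgehead carbons are C2, which bears a hydrogen, and C9, which bears a methyl group. Three bridges join them: the nitrogen pair N4 and N6, the nitrogen pair N5 and N7, and a two-carbon bridge. On the right-hand side stand two molecules: a six-membered ring that holds C9, N6, N4 and C2, and dinitrogen, made up of N5 and N7.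

In both members, C9-N7 and N5-C2 are gone on the right-hand side. C9-N6 and C2-N4, single bonds on the left-hand side, are double bonds on the right-hand side. N7-N5 is a double bond on the left-hand side and a triple bond on the right-hand side, and N4-N6 drops to a single bond.

The changed group sits on the carbon of the two-carbon bridge that is bonded to C2, a carbon that also bears a methyl group in both members. That places the group next to C2, on a carbon whose own bonds stay as drawn. The methylene carbon stands between that carbon and C9. On the right-hand side the ring has the same arrangement: the group's carbon is joined to C2 and to the methylene carbon, which is joined to C9.

Lower means further towards the negative; at 1.0 kcal/mol or less apart, two reaction energies are too close to call; neither the kind of energy nor the level changes: each number is an electronic reaction energy at B3LYP-D3(BJ)/def2-SVP; a reaction energy is, for both members, the difference between the separate, relaxed molecules of the two sides, left-hand side subtracted from right-hand side; the structures of reactants and products were optimised once, in the gas phase, and both media use them.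

In the gas phase the dimethylcarbamoyl member shows a reaction energy of -36.9 kcal/mol, the methyl member one of -32.5 kcal/mol; the two differ by 4.4 kcal/mol, with the dimethylcarbamoyl member the lower.

The reaction energies in a conductor-like polarizable continuum model of acetonitrile are -37.2 kcal/mol (the dimethylcarbamoyl member) and -33.2 kcal/mol (the methyl member); the dimethylcarbamoyl member's reaction energy is the lower of the two, by 4.0 kcal/mol.

The methyl member's reaction energy less the dimethylcarbamoyl member's equals the energy of an exchange on paper, in which the methyl member's reaction runs forwards and the dimethylcarbamoyl member's backwards.

From the gas phase to the conductor-like model of acetonitrile, -0.3 kcal/mol is the shift of the dimethylcarbamoyl member's reaction energy and -0.7 kcal/mol that of the methyl member's; the difference was +4.4 kcal/mol and becomes +4.0 kcal/mol: a change of 0.4 kcal/mol.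

From 385 reactions of this class 416 pairs were formed and counted: by size, reaction energies shift by 2.4 kcal/mol in the median and differences change by 0.3 kcal/mol; eight in ten differences change by no more than 0.7 kcal/mol; a lower member can be named in the gas phase in 191 pairs: in the conductor-like model of acetonitrile the same member is lower in 157, the other in none, and the call is too close in 34; this pair is one of the pairs counted for the class.

Given a further pair from this class, no correction is applied: the difference in the gas phase is taken over in the conductor-like model of acetonitrile, and eight times out of ten that misses by 0.7 kcal/mol or less; in 157 of the 191 ranked pairs the lower member stays the same; for a single reaction energy the median shift is 2.4 kcal/mol: at least twice a difference's 0.3 kcal/mol; the 0.7 kcal/mol reflects how the differences scatter, not how accurate the continuum model is.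

In this pair the difference changes by 0.4 kcal/mol, within the rule's 0.7 kcal/mol; the ranking is the same both times: the dimethylcarbamoyl member lies lower in the gas phase and in the conductor-like model of acetonitrile.

How often such an estimate holds was counted on some computed cases of the class; for further cases it may hold less often.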